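The question is how the step `C/[CH:9]=[CH:6]/[CH-:3][N+:7](CC#N)=[CH2:5]>>C[C@@H:9]1[CH2:5][N:7](CC#N)[CH:3]=[CH:6]1` runs from its reactant end to its product end, where its transition state lies and how high its barrier is.

In the reactant `[CH2:5]=[N+:7]([CH-:3]/[CH:6]=[CH:9]/C)CC#N`, N7 carries the formal positive charge and C3 the formal negative charge. N7 has three neighbours as drawn: C5, joined to it by a double bond; C3, joined to it by a single bond; and the methylene carbon of a cyanomethyl group, which stays on N7 on both sides of the arrow. C5 is a methylene end and bears no other group. C3 bears one hydrogen and is joined to C6. C6 is doubly bonded to C9, and C9 carries a methyl group. So the chain runs C5, N7, C3, C6, C9, five atoms in a row, with C5 and C9 at its two ends.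

The product `C[C@H:9]1[CH:6]=[CH:3][N:7](CC#N)[CH2:5]1` is neutral as drawn and holds a five-membered ring, with a methyl group on one ring carbon and the cyanomethyl group on the ring nitrogen. C5-C9 forms, the one new bond of the step. C6-C9 drops to a single bond, C3-C6 rises to a double bond, and N7-C5 drops to a single bond.

As drawn, from left to right, this step is a 1,5-electrocyclisation of a C-vinyl azomethine ylide.

Unless something else is named, barriers are counted from the minimum at the reactant end of the path and given in electronic energy, in the gas phase, at B3LYP-D3(BJ)/def2-SVP. Charges are IAO charges and bond orders are Wiberg bond orders in the IAO basis. The path has a single stage.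

The bond to watch is C5-C9, between the methylene end and the methyl-bearing carbon. 26% into the stretch of the path in which the bonds change, the electronic energy at B3LYP-D3(BJ)/def2-SVP in the gas phase stands at 9.1 kcal/mol above the minimum at the reactant end of the path; C5-C9 is 2.66 Å long (bond order 0.31).

Where does the transition state lie? 38% of the stretch of the path in which the bonds change lies before the transition state. What does C5-C9 look like there? 38% into the stretch of the path in which the bonds change, the electronic energy at B3LYP-D3(BJ)/def2-SVP in the gas phase stands at 10.1 kcal/mol above the minimum at the reactant end of the path; C5-C9 is 2.51 Å long (bond order 0.42).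

How high is the barrier? The calculation gives a 10.1 kcal/mol barrier above the minimum at the reactant end of the path, in electronic energy at B3LYP-D3(BJ)/def2-SVP in the gas phase. Beside it stands an 8.7 kcal/mol barrier above the minimum at the reactant end of the path, in electronic energy at ωB97M-V/def2-TZVP//B3LYP-D3(BJ)/def2-SVP in the gas phase.

How far has the bond change come at the transition state? Judged by how far the bond change has come at the transition state, 31% (under 40% early, over 60% late), the transition state is early; the per cent of the stretch says where it lies on the way, which is another measure.

Where along the stretch does C5-C9 pass the midpoint of its change? C5-C9 is half changed at 52% of the stretch of the path in which the bonds change.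

Back to C5-C9. 97% into the stretch of the path in which the bonds change, the electronic energy at B3LYP-D3(BJ)/def2-SVP in the gas phase stands at 20.0 kcal/mol below the minimum at the reactant end of the path; C5-C9 is 1.74 Å long (bond order 0.94).

From the point at 97% of that stretch the energy has 20.3 kcal/mol yet to fall to the minimum at the product end of the path. For the whole step the calculation gives a -40.3 kcal/mol reaction energy between the minima at the two ends of the path, in electronic energy at B3LYP-D3(BJ)/def2-SVP in the gas phase.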